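Bonds to make in `O=S(=O)(c1ccccc1)[CH:3]=[N+:5]=[N-:4].C/[CH:1]=[CH:9]\C=O>>C[C@@H:1]1[N:4]=[N:5][C@@H:3](S(=O)(=O)c2ccccc2)[C@@H:9]1C=O`: C3-C9 and N4-C1; as drawn, no bond breaks. As drawn, from left to right, this step is a 1,3-dipolar cycloaddition of a diazo compound to an alkene. The diazo partner is a diazomethane with one substituent. Its carbon, C3, carries one hydrogen and a phenylsulfonyl group, whose sulfur is bound to C3, to two oxygens and to the phenyl ring. C3 is double-bonded to N5, and N5 is double-bonded to the terminal nitrogen N4. As drawn, N5 carries the formal plus charge and N4 the formal minus charge. The alkene partner is an enal of four carbons. C1 carries a methyl group and one hydrogen, C9 carries one hydrogen and the formyl group, and the methyl and formyl groups stand cis across the double bond between C1 and C9. The pairing is set by the new bonds: the diazo carbon C3 joins C9, the alkene carbon with the formyl group, and the terminal nitrogen N4 joins C1, the alkene carbon with the methyl group. C3-N5 drops to a single bond. C9-C1 drops to a single bond. The formyl group, the sulfonyl group and the phenyl ring stay as drawn. New in the product is a five-membered ring of three carbons and two nitrogens, a pyrazoline. Its two nitrogens are joined by a double bond as drawn, and both formal charges are gone. C3 now bears the phenylsulfonyl group and one hydrogen, C9 the formyl group and one hydrogen, C1 the methyl group and one hydrogen, and all three are stereocentres. Geometries from B3LYP-D3(BJ)/def2-SVP; on them electronic energies in the gas phase, barriers from the separated molecules. The barrier of this step: 15.3 kcal/mol at M06-2X/def2-TZVP; 14.2 kcal/mol at ωB97M-V/def2-TZVP; the move, -1.1 kcal/mol. For that change the class's median is -1.5 kcal/mol over 633 steps computed alike; eight of ten lie between -2.0 kcal/mol and -0.9 kcal/mol; this step lies inside that span. The barrier at M06-2X/def2-TZVP with the class's median added came within 0.6 kcal/mol of the barrier at ωB97M-V/def2-TZVP in eight of ten or more of these steps: allow for as much on a next step of the class. Tried on this step: 13.8 kcal/mol expected, 14.2 kcal/mol found at ωB97M-V/def2-TZVP: off by 0.4 kcal/mol, inside the allowance.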